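What has to be made and broken in `[CH3:8][OH:9].COc1ccccc1C[CH:3]=[O:4]>>[CH2:8]=[O:9].COc1ccccc1C[CH2:3][OH:4]`, and what margin belongs on the barrier of a further reaction of this class? As drawn, from left to right, this step is an uncatalysed transfer of two hydrogens from an alcohol to a carbonyl group.

H8-C3 and H9-O4 have to be made; H8-C8 and O9-H9 have to be broken. The alcohol is methanol, `[CH3:8][OH:9]`. Its C8 bears three hydrogens, H8 among them, and a single bond to O9, and O9 bears H9. The carbonyl partner is the aldehyde `COc1ccccc1C[CH:3]=[O:4]`. Its C3 bears one hydrogen, a methylene group and a double bond to O4.

That methylene group links C3 to a six-membered benzene ring, and the ring carbon next to the point of attachment carries a methoxy group. The ring, the methoxy group and the methylene group hold no bond on the list of changes. All four species are neutral and carry no formal charge. No bond joins C3 or O4 to C8 or O9 on either side of the equation, so the two carbon frameworks stay separate.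

The changes lie at C3, O4, C8, O9, H9 and H8. H8 passes from carbon to carbon, from C8 to C3. H9 passes from oxygen to oxygen, from O9 to O4. C8-O9 rises to a double bond, and C3-O4 drops to a single bond.

The products are formaldehyde, `[CH2:8]=[O:9]`, in which C8 bears two hydrogens and a double bond to O9, and the primary alcohol `COc1ccccc1C[CH2:3][OH:4]`, in which C3 now bears two hydrogens, the former H8 among them, and O4 bears the former H9.

In this class two molecules meet at the saddle point; level, geometries and harmonic frequencies: B3LYP-D3(BJ)/def2-SVP; ideal gases, 298.15 K, 1 atm each; barriers count from the separated molecules. The Gibbs free energy of activation is the electronic barrier plus the changes in zero-point energy and thermal enthalpy, plus the entropy term, which is minus the temperature times the change in entropy. 20.8 kcal/mol in electronic energy, 30.6 kcal/mol in free energy: a correction of +9.8 kcal/mol. Two molecules become one unit at the saddle point, so free motion turns into vibration: the entropy term alone comes to +13.0 kcal/mol. Over 91 counted reactions of the class: a median of +9.7 kcal/mol, +8.9 kcal/mol to +10.4 kcal/mol for four in five; here it lies inside that range. For a further reaction of the class: its electronic barrier plus 9.7 kcal/mol, margin 0.8 kcal/mol: enough in at least four of five counted reactions. Here: 30.5 kcal/mol by the sum, 30.6 kcal/mol by the calculation: 0.1 kcal/mol apart, inside the margin. On the same geometries the more reliable ωB97M-V/def2-TZVP gives this step an electronic barrier of 30.0 kcal/mol.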